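Question: what happens to the bonds in the step `CC[N+:9](=[CH2:5])[O-:6].C/[N:1]=[CH:2]/CC(F)(F)F>>CC[N:9]1[CH2:5][C@@H:2](CC(F)(F)F)[N:1](C)[O:6]1`, what does its transition state look like, and how high is its barrier?

Two bonds have to be made, C5-C2 and O6-N1. No bond is broken outright: C5-N9 drops to a single bond, and C2-N1 drops to a single bond. Partner A is `[CH2:5]=[N+:9]([O-:6])CC`, which bears C5, O6 and N9, and partner B is `C/[N:1]=[CH:2]/CC(F)(F)F`, which bears N1 and C2. In partner A, N9 bears an ethyl group and the formal positive charge, O6 bears the formal negative charge, and C5 is a methylene end. In partner B, N1 bears a methyl group and C2 bears a trifluoroethyl group. The product is a ring of five atoms, running N9, C5, C2, N1, O6. The step drawn here, read from left to right, is a 1,3-dipolar cycloaddition of a nitrone to an imine. This way round is computed here as a rival to the other one; whether partners of these two kinds take it in an experiment is not said here.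

In what comes next, the charges are IAO charges and the bond orders are of Wiberg's kind, in the IAO basis. Which of the two new bonds has come further at the transition state, and which way does charge run between the partners?

At the transition state the reacting atoms form a ring of five atoms, and the shape is exo. The optimised structure has lengths of 1.90 Å for C5-C2 and 2.18 Å for O6-N1 at the transition state. The product end of the path has a C5-C2 distance of 1.56 Å at the product end of the path and an O6-N1 distance of 1.49 Å. As for the first question, at the transition state, C5-C2 is further along than O6-N1. The bond order of O6-N1 at the transition state, 0.33, is smaller than that of C5-C2, 0.56. C5-C2 has made 59% of its change in bond order at the transition state, and O6-N1 has made 37% of its change in bond order. The bonds already present in the partners stand at a C5-N9 bond order of 1.24, a C2-N1 bond order of 1.42 and an N9-O6 bond order of 1.31.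

Where between reactants and product does this point lie? On average the two forming bonds stand at 48% of their change in bond order, and the transition state is central. For the two forming bonds the calculation has a synchronicity of 0.78 at the transition state, and the path runs in one stage. The saddle point has a single imaginary frequency of 438i cm-1. Of the stretching of the two forming bonds in the imaginary mode, C5-C2 makes up 85%.

Now the charge. Partner A has given up 0.10 e of charge at the transition state, and partner B has taken up 0.10 e of charge at the transition state. O6, the atom with the formal negative charge in partner A, has a charge of -0.51 e on O6 at the reactant end of the path and a charge of -0.37 e on O6 at the transition state.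

How high is the climb, and where does the step end? For this, unless something else is named, an energy here is an enthalpy at B3LYP-D3(BJ)/def2-SVP in the gas phase, and a barrier is counted from the separated molecules. The calculation finds a barrier of 15.1 kcal/mol in enthalpy above the separated molecules at B3LYP-D3(BJ)/def2-SVP in the gas phase. The step closes with a 3.5 kcal/mol reaction energy in enthalpy between the separate, relaxed molecules of the two sides at B3LYP-D3(BJ)/def2-SVP in the gas phase.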